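How far apart do the two barriers of this step lie when one set of geometries is treated by two kinds of calculation, and what allowance belongs on a next step of its kind?

Let us begin with the drawing, `CC[C@@H:2](C)[NH:8][CH:1]=[O:5]>>[H]/[N:8]=[CH:1]/[O:5][C@H:2](C)CC`, and the groups that sit on its reacting atoms: C2 bears a methyl group, an ethyl group and one hydrogen, N8 bears one hydrogen, and C1 bears one hydrogen and the carbonyl oxygen O5. A carbon-oxygen bond forms, a carbon-nitrogen bond breaks, a carbon-nitrogen single bond becomes a double bond and a carbon-oxygen double bond becomes a single bond: this pattern the step shares with the other members of its class, steps that start from one molecule, all from two public data sets, all recomputed alike. For the class it counts which bonds change and which of them share an atom, nothing else in the molecule; no member has more than 10 non-hydrogen atoms.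

The reactant is a formamide with a secondary butyl group on nitrogen, and C2 is the stereocentre of that group. O5 stands three bonds away from C2, along the chain through N8 and C1. In this step C2 leaves N8 for O5: C2-N8 breaks and C2-O5 forms as a new bond, and N8-C1 rises to a double bond and C1-O5 drops to a single bond. At the saddle point C1, O5, C2 and N8 form a ring of four atoms. The product, an isomer of the reactant, is an imidate: N8 now bears its hydrogen and a double bond to C1, and O5 links C1 to C2.

Gas phase, electronic energies, barriers from the minimum at the reactant end of the path; the geometries come from B3LYP-D3(BJ)/def2-SVP. The barrier of this step: 73.2 kcal/mol at M06-2X/def2-TZVP; 69.9 kcal/mol at ωB97M-V/def2-TZVP; the move, -3.3 kcal/mol. Of its class 122 steps are computed alike: for them that move has a median of -2.3 kcal/mol, and eight of ten lie between -3.6 kcal/mol and -1.6 kcal/mol: this step lies inside that span. The barrier at ωB97M-V/def2-TZVP of a next step computed alike is estimated by its barrier at M06-2X/def2-TZVP with the class's median added, give or take 1.3 kcal/mol: eight of ten or more of the counted steps lay inside. This step's own barriers, 73.2 kcal/mol at M06-2X/def2-TZVP and 69.9 kcal/mol at ωB97M-V/def2-TZVP, differ by 3.3 kcal/mol; the class's median added gives a sum of 70.9 kcal/mol, 1.0 kcal/mol away: within the allowance. The 122 steps counted include this step.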